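`[CH:6]#[N+:2][S-:3].C/[CH:1]=[N:5]/c1ccc([N+](=O)[O-])cc1`

Two bonds have to be made here, C6-N5 and S3-C1, and the step as drawn is `[CH:6]#[N+:2][S-:3].C/[CH:1]=[N:5]/c1ccc([N+](=O)[O-])cc1>>C[C@@H:1]1[S:3][N:2]=[CH:6][N:5]1c1ccc([N+](=O)[O-])cc1`. Nothing on the left has to be broken outright, yet two bonds lose order in the drawing. C6-N2 drops to a double bond, and N5-C1 drops to a single bond.

Take the two molecules in turn. In `[CH:6]#[N+:2][S-:3]` a chain of three atoms runs from C6, which carries one hydrogen, through N2, with its formal plus charge, to S3, with its formal minus charge. In `C/[CH:1]=[N:5]/c1ccc([N+](=O)[O-])cc1` C1 carries a methyl group and one hydrogen and is doubly bonded to N5, and N5 carries a benzene ring with a nitro group in the para position.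

The two ends of the chain, C6 and S3, take up the two ends of the carbon-nitrogen double bond: C6 bonds to N5, and S3 bonds to C1. N2 stays between S3 and C6. C1 now carries S3, N5, its methyl group and its hydrogen. The formal charges on N2 and S3 are gone on the right. The product, `C[C@@H]1SN=CN1c1ccc([N+](=O)[O-])cc1`, holds one five-membered ring beside its benzene ring.

The step drawn here, read from left to right, is a 1,3-dipolar cycloaddition of a nitrile sulfide to an imine.

A synthetic chemist now wants the height of the climb and the place of the top on the way across.

For the numbers, what follows is electronic energy at B3LYP-D3(BJ)/def2-SVP in the gas phase, with each barrier counted from the complex of the two partners, wherever nothing else is named. Throughout, bond orders are Wiberg bond orders in the IAO basis and charges are IAO charges.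

Where does the transition state lie? 26% of the stretch of the path in which the bonds change lies before the transition state. Look at C6-N5 and S3-C1 there: once 26% of the stretch of the path in which the bonds change lies behind, the electronic energy at B3LYP-D3(BJ)/def2-SVP in the gas phase has come to 9.1 kcal/mol above the complex of the two partners; C6-N5 measures 2.02 Å (bond order 0.34), S3-C1 measures 2.81 Å (0.23).

How high is the climb? The calculation gives a barrier of 9.1 kcal/mol at B3LYP-D3(BJ)/def2-SVP in the gas phase, in electronic energy, above the complex of the two partners. Beside it stands a barrier of 11.6 kcal/mol at ωB97M-V/def2-TZVP//B3LYP-D3(BJ)/def2-SVP in the gas phase, in electronic energy, above the complex of the two partners.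

How far have C6-N5 and S3-C1 come at the transition state? At the transition state the two forming bonds stand, on average, at 27% of their change in bond order; under 40% counts as early and over 60% as late, so it is early; the per cent of the stretch measures something else, the place on the way. Along the path the bonds change in one stage.

Back to C6-N5 and S3-C1 at the next stop on the path: once 75% of the stretch of the path in which the bonds change lies behind, the electronic energy at B3LYP-D3(BJ)/def2-SVP in the gas phase has come to 17.0 kcal/mol below the complex of the two partners; C6-N5 measures 1.45 Å (bond order 0.97), S3-C1 measures 2.18 Å (0.77).

The path goes on beyond the point at 75% of that stretch: the energy there is still 18.1 kcal/mol above the minimum at the product end of the path. The step as drawn comes out with a reaction energy of -35.1 kcal/mol at B3LYP-D3(BJ)/def2-SVP in the gas phase, in electronic energy, between the minima at the two ends of the path.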